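`CCC[C:4]#[N+:7][S-:3].c1coc([CH:5]=[CH2:1])c1`

Two bonds have to form in this cycloaddition, C4-C1 and S3-C5. In the same step C1-C5 drops to a single bond, and C4-N7 passes from triple to double as drawn. C4 and S3 are the two ends of the nitrile sulfide `CCC[C:4]#[N+:7][S-:3]`, with C4 carrying a propyl group. C1 and C5 are the two alkene carbons of the partner: C1 is the methylene end, and C5 bears the substituent. The product, `CCC[C:4]1=[N:7][S:3][C@@H:5](c2ccco2)[CH2:1]1`, contains a ring of five atoms with sulfur and nitrogen as neighbours.

Two partners are compared, and the nitrile sulfide stays the same. In one, C5 bears a 2-furyl group, as in `[CH2:1]=[CH:5]c1ccco1`. In the other, it bears a methylthio group, as in `[CH2:1]=[CH:5]SC`. The varied group thus sits directly on an atom that gains a bond, C5, and one bond away from C1, the other alkene carbon that gains one. What does this exchange do to the barrier? How do the two transition states compare at S3 and C5, the atoms of the new bond nearest the group? And how do they compare at C4 and C1, one bond further off?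

Throughout, energies are given in electronic energy at ωB97M-V/def2-TZVP//B3LYP-D3(BJ)/def2-SVP in the gas phase, unless something else is named, and a barrier is counted from the separated molecules. In the calculation, from the methylthio member to the 2-furyl member the barrier in electronic energy above the separated molecules at ωB97M-V/def2-TZVP//B3LYP-D3(BJ)/def2-SVP in the gas phase goes up by 1.3 kcal/mol, from 7.3 kcal/mol to 8.6 kcal/mol.

The two transition states come next, taken bond by bond. By bond order is meant the Wiberg bond order in the IAO basis, by charge the IAO charge, at B3LYP-D3(BJ)/def2-SVP. As to their place on the path, the transition state is early in both members. The group stands on C5, and the bond to ask about at once is S3-C5; then comes C4-C1, at the other end of the partner. How far has each of them come in each member? Across the two optimised structures, the two members are about the same in the share of its change in bond order that C4-C1 has made, the share of its change in bond order that S3-C5 has made, the charge on C4 and the charge on C1, all at the transition state.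

The two atoms joined by the new S3-C5 bond remain. At the carbon that carries the group, the charge on C5 at the transition state of the 2-furyl member, -0.14 e, is more positive than that at the transition state of the methylthio member, -0.24 e. At the sulfur end of that bond, the charge on S3 at the transition state of the 2-furyl member, -0.03 e, is more positive than that at the transition state of the methylthio member, -0.08 e.

The step ends in the closed ring. For the whole change, the reaction energy in electronic energy between the separate, relaxed molecules of the two sides at ωB97M-V/def2-TZVP//B3LYP-D3(BJ)/def2-SVP in the gas phase for the methylthio member, -51.4 kcal/mol, is lower than that for the 2-furyl member, -47.5 kcal/mol. A second pair of barriers stands beside the first: the barrier in electronic energy above the separated molecules at B3LYP-D3(BJ)/def2-SVP in the gas phase for the methylthio member, 0.4 kcal/mol, is lower than that for the 2-furyl member, 2.0 kcal/mol.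

Does the charge on S3 at the transition state go along with the barrier in this pair?

In this pair the lower barrier in electronic energy above the separated molecules at ωB97M-V/def2-TZVP//B3LYP-D3(BJ)/def2-SVP in the gas phase goes with the more negative charge on S3 at the transition state.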